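Question: for the addition of `CC=O` to `[H]/N=C(\C)O` giving `CC(=O)NC(C)O`, follow the changing bonds along the computed path and state where the transition state lies and how high it is.

Answer. The labelled reaction is `[H]/[N:5]=[C:6](\C)O.C[CH:9]=O>>C[C:9](=O)[NH:5][CH:6](C)O`. In `[H]/[N:5]=[C:6](\C)O` the nitrogen N5 carries one hydrogen and is drawn with a double bond to C6. C6 in turn bears a methyl group and a hydroxyl group. In `C[CH:9]=O` the carbon C9 bears a methyl group, a doubly bonded oxygen and the hydrogen H9. In the product N5 is bonded to C9, which keeps its methyl group and its oxygen, and the former H9 sits on C6, which keeps its methyl and hydroxyl groups.

From these drawings the list of changes is read off directly. N5-C9 forms. C6-H9 forms. C9-H9 breaks. C6-N5 drops to a single bond. The four reacting atoms N5, C6, H9 and C9 close a ring of four atoms at the transition state.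

Three questions are open. Does the path pass through an intermediate? Where on the path does the transition state lie, and which of the changing bonds has come further there? How high is the barrier?

Two conventions are needed for what comes next. For the bonds, bond orders are Wiberg bond orders in the IAO basis and charges are IAO charges. For the energies, unless something else is named, an energy here is an electronic energy at B3LYP-D3(BJ)/def2-SVP in the gas phase, and a barrier is counted from the complex of the two partners.

On the shape of the path, the path runs in one stage.

Now the walk from the reactant end. The thing to look at near the start of the stretch is the distance between N5 and C9 and the state of the bond that holds H9 on C9. In the calculation, at 25% of the stretch of the path in which the bonds change the electronic energy at B3LYP-D3(BJ)/def2-SVP in the gas phase is 40.3 kcal/mol above the complex of the two partners, with C6-H9 at 1.94 Å (bond order 0.03), N5-C9 at 1.83 Å (0.39), C9-H9 at 1.15 Å (0.82).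

The next thing to locate is the saddle point itself. According to the computed path, the transition state comes at 42% of the stretch of the path in which the bonds change, and judged by how far the bond changes have come, the transition state is early.

Which bonds have come how far at that point? For the two bonds at C9, N5-C9 is further along than C9-H9 at the transition state. For the two new bonds, at the transition state, C6-H9 is less advanced than N5-C9.

The position at which each bond is midway through its change can also be given bond by bond. For the new bond to nitrogen, N5-C9 reaches half of its change at 37% of the stretch of the path in which the bonds change. For the bond that gives up the hydrogen, C9-H9 reaches half of its change at 46% of that stretch. For the bond that receives it, C6-H9 reaches half of its change at 49% of that stretch.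

Beyond the saddle point the atom to watch is H9: where does it stand relative to C6 and C9, and what has become of the link between N5 and C9? The optimised path shows that at 76% of the stretch of the path in which the bonds change the electronic energy at B3LYP-D3(BJ)/def2-SVP in the gas phase is 9.6 kcal/mol above the complex of the two partners, with C6-H9 at 1.11 Å (bond order 0.88), N5-C9 at 1.47 Å (0.96), C9-H9 at 1.89 Å (0.03).

There remains the height of the saddle point. The path's own level yields a 51.6 kcal/mol barrier in electronic energy above the complex of the two partners at B3LYP-D3(BJ)/def2-SVP in the gas phase. A single-point energy on the same geometries yields a 53.9 kcal/mol barrier in electronic energy above the complex of the two partners at ωB97M-V/def2-TZVP//B3LYP-D3(BJ)/def2-SVP in the gas phase.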